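Exam question: follow the step `[CH2:4]=[NH+:6][CH2-:3].C[C:9]#[C:8]C=O>>C[C:9]1=[C:8](C=O)[CH2:3][NH:6][CH2:4]1` along its path from the reactant end to the product end, and state where the transition state lies, how high it stands, and how the two new bonds change relative to each other.

The reactant end holds two separate molecules. In `[CH2:4]=[NH+:6][CH2-:3]` three heavy atoms form a chain: the methylene carbon C4 is double-bonded to N6, N6 carries a hydrogen and a formal positive charge, and N6 is singly bonded to C3, a carbon with a formal negative charge. C3 and C4 are thus the two carbon ends of the chain, with N6 between them. In `C[C:9]#[C:8]C=O` the carbons C9 and C8 are joined by a triple bond; C9 bears a methyl group and C8 bears a formyl group.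

The drawn product is `C[C:9]1=[C:8](C=O)[CH2:3][NH:6][CH2:4]1`. It contains a five-membered ring that runs from C3 through N6, C4, C9 and C8 and back to C3, and N6 is now a neutral amine nitrogen that keeps its hydrogen. Two bonds form, C4-C9 and C3-C8, and each joins an end carbon of the chain to a carbon of the triple bond. C4-N6 drops to a single bond. C9-C8 is drawn triple on the left of the arrow and double on the right. The methyl and formyl groups stay on their carbons on both sides.

The step drawn here, read from left to right, is a 1,3-dipolar cycloaddition of an azomethine ylide to an alkyne.

From here on the answer draws on the calculation. Unless something else is named, an energy here is an electronic energy at B3LYP-D3(BJ)/def2-SVP in the gas phase and a barrier is counted from the complex of the two partners. Charges are IAO charges and bond orders are Wiberg bond orders in the IAO basis.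

Start with the atom pairs C4 with C9 and C3 with C8: once 1% of the stretch of the path in which the bonds change lies behind, the electronic energy at B3LYP-D3(BJ)/def2-SVP in the gas phase has come to 0.6 kcal/mol above the complex of the two partners; C4-C9 measures 2.65 Å (bond order 0.12), C3-C8 measures 2.83 Å (0.06).

Where does the transition state lie on the path? The transition state comes at 14% of the stretch of the path in which the bonds change.

How high does it stand? The calculation gives a barrier of 1.0 kcal/mol in electronic energy above the complex of the two partners at B3LYP-D3(BJ)/def2-SVP in the gas phase, with a barrier of 1.5 kcal/mol in electronic energy above the complex of the two partners at ωB97M-V/def2-TZVP//B3LYP-D3(BJ)/def2-SVP in the gas phase beside it.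

How far have the two forming bonds come at that saddle point, on the measure of bond order? At the transition state the two forming bonds stand, on average, at 13% of their change in bond order; under 40% counts as early and over 60% as late, so it is early; the per cent of the stretch measures something else, the place on the way.

Do C4-C9 and C3-C8 change together or one after the other? Along the path C3-C8 lags behind C4-C9. In the calculation, C4-C9 has made half of its change by 35% of the stretch of the path in which the bonds change, and C3-C8 has made half of its change by 63% of that stretch. The path runs in one stage.

Look again at C4-C9 and C3-C8: once 98% of the stretch of the path in which the bonds change lies behind, the electronic energy at B3LYP-D3(BJ)/def2-SVP in the gas phase has come to 56.3 kcal/mol below the complex of the two partners; C4-C9 measures 1.54 Å (bond order 0.97), C3-C8 measures 1.59 Å (0.92).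

From the point at 98% of that stretch the energy has 22.0 kcal/mol yet to fall to the minimum at the product end of the path. The step as a whole has a -78.3 kcal/mol reaction energy in electronic energy between the minima at the two ends of the path at B3LYP-D3(BJ)/def2-SVP in the gas phase.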